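Notes to self on the ring opening of `[H]/[C-:3]=C1\CC[C:9](C)([CH3:5])[N+:7]1=C` to `C=NC(=C)CCC(=C)C`. The forecaster could see the two drawn structures, the list of bonds that change, and the method and medium asked about. It could not see any energy, any length or any bond order from the calculation.

What the drawings say. The reactant is a five-membered ring with a positively charged nitrogen N7 that carries an exocyclic methylene group. Next to N7 in the ring sits a carbon with an exocyclic double bond to C3, and C3 bears the formal negative charge. On the other side of N7 is the quaternary carbon C9 with two methyl groups. One of those methyl groups is C5, and it holds H5. With labels the step is `[H]/[C-:3]=C1\CC[C:9](C)([CH3:5])[N+:7]1=C>>C=[N:7]C(CC[C:9](C)=[CH2:5])=[CH2:3]`. H5 has to leave C5 and arrive at C3, so C5-H5 breaks and C3-H5 forms. The ring opens where C9-N7 breaks. C9-C5 rises to a double bond, which gives the open chain its isopropenyl end. The product has no formal charges.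

Now the forecast. The forecaster pictured one concerted fragmentation in which the hydrogen shift and the ring opening would go through a single saddle point. The forecaster reasoned that C3 should be a strong base and that the charged nitrogen should leave readily. It reasoned that losing the charge separation should make the step strongly downhill. The forecaster concluded that the barrier should come out well under that of a neutral fragmentation of this type. The forecaster thought the main cost would be bending the methyl hydrogen toward C3 and stretching the bond from C9 to nitrogen. The forecaster argued that a strongly downhill step should have an early transition state, with a geometry expected to be close to the charged ring. The forecaster expected the new bond from C3 to H5 to be still long at that point. It reasoned that the ring bond should be stretched but not cleaved, since heavy-atom cleavage was thought to trail the hydrogen transfer.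

On to the computed structure, geometry before energy. The optimised saddle point has a single imaginary frequency of 1261i cm-1. For the arriving hydrogen it shows a C3-H5 distance of 1.33 Å at the transition state, to be set beside a C3-H5 distance of 1.09 Å at the product end of the path. The blind forecast of 1.45 Å for C3-H5 at the transition state is 0.12 Å longer than the calculated value and counts as a hit. On the donor side, the methyl bond starts from a C5-H5 distance of 1.10 Å at the reactant end of the path and stands at a C5-H5 distance of 1.53 Å at the transition state. The ring bond starts from a C9-N7 distance of 1.50 Å at the reactant end of the path, and the saddle point has a C9-N7 distance of 1.63 Å at the transition state. For this ring bond, the forecast of 1.95 Å for C9-N7 is 0.32 Å longer than the calculated value.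

How far has each bond come? A note on definitions before anything else: the bond orders are of Wiberg's kind, in the IAO basis and the charges are IAO charges, at B3LYP-D3(BJ)/def2-SVP. For the hydrogen transfer, C3-H5 has covered 58% of the way to its product bond order at the transition state, and C5-H5 has covered 59% of the way to its product bond order. For the ring opening, C9-N7 has covered 21% of the way to its product bond order. Over the whole set, the three forming and breaking bonds have made 46% of their change in bond order on average. Regarding where the saddle point sits along the path, the blind forecast that the transition state would be early does not hold: the saddle point is central.

The charges are worth keeping for later. C3 carries -0.51 e on C3 at the reactant end of the path and -0.40 e on C3 at the transition state. C5 carries -0.38 e on C5 at the reactant end of the path and -0.49 e on C5 at the transition state.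

Last, the energies. The convention for these notes: what follows is electronic energy at ωB97M-V/def2-TZVP on geometries from B3LYP-D3(BJ)/def2-SVP in the gas phase wherever nothing else is named, with each barrier counted from the minimum at the reactant end of the path. The open chain is reached with a reaction energy in electronic energy between the minima at the two ends of the path at ωB97M-V/def2-TZVP//B3LYP-D3(BJ)/def2-SVP in the gas phase that comes to -41.8 kcal/mol. Getting over the saddle point takes a 46.3 kcal/mol barrier in electronic energy above the minimum at the reactant end of the path at ωB97M-V/def2-TZVP//B3LYP-D3(BJ)/def2-SVP in the gas phase. The blind forecast of 22.0 kcal/mol for the barrier in electronic energy above the minimum at the reactant end of the path at ωB97M-V/def2-TZVP//B3LYP-D3(BJ)/def2-SVP in the gas phase lies 24.3 kcal/mol under the calculated value.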